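Look at what sits on the reacting atoms in `O=C1CC[N+:1](=[CH2:2])[N-:6]1.C1C[C:8](=[O:9])CCO1>>O=C1CC[N:1]2[CH2:2][O:9][C:8]3(CCOCC3)[N:6]12`. On the left-hand side you have a five-membered ring. N1 carries the formal positive charge and the methylene end C2, and its neighbour N6 carries the formal negative charge and is bonded to the ring's carbonyl carbon. In the other starting molecule, C8 and O9 make up the carbonyl group of a six-membered ring that also holds a ring oxygen.

What must change? Two bonds form, C2-O9 and N6-C8. C2-N1 drops to a single bond, and O9-C8 drops to a single bond. In the product, a new five-membered ring runs through N1, C2, O9, C8 and N6, and C8 still belongs to the six-membered ring as well. The formal charges are gone.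

As drawn, from left to right, this step is a 1,3-dipolar cycloaddition of an azomethine imine to a carbonyl group.

The saddle point and the minima on both sides were optimised at B3LYP-D3(BJ)/def2-SVP, and each other level you meet here is a single point on those geometries. Two questions are open. How high is the barrier for this pair of molecules, and how much does that number depend on the level?

Unless something else is named, an energy here is an electronic energy at B3LYP-D3(BJ)/def2-SVP in the gas phase and a barrier is counted from the separated molecules. For the step on its own geometries, the calculation arrives at a barrier of 3.1 kcal/mol at B3LYP-D3(BJ)/def2-SVP in the gas phase, in electronic energy, above the separated molecules. Now take a second functional on the same basis set, on the same geometries, and you get a barrier of 3.3 kcal/mol at ωB97X-D/def2-SVP//B3LYP-D3(BJ)/def2-SVP in the gas phase, in electronic energy, above the separated molecules. Keep that functional and take the second basis set, and the saddle point stands at a barrier of 9.0 kcal/mol at ωB97X-D/def2-TZVP//B3LYP-D3(BJ)/def2-SVP in the gas phase, in electronic energy, above the separated molecules.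

What about the far end of the step, the product against the two starting molecules? On the geometry's own level you get a reaction energy of -24.5 kcal/mol at B3LYP-D3(BJ)/def2-SVP in the gas phase, in electronic energy, between the separate, relaxed molecules of the two sides. The second functional yields a reaction energy of -32.0 kcal/mol at ωB97X-D/def2-SVP//B3LYP-D3(BJ)/def2-SVP in the gas phase, in electronic energy, between the separate, relaxed molecules of the two sides. The second basis set yields a reaction energy of -22.9 kcal/mol at ωB97X-D/def2-TZVP//B3LYP-D3(BJ)/def2-SVP in the gas phase, in electronic energy, between the separate, relaxed molecules of the two sides.

Now return to the barrier and set each single point beside the geometry's own level. What separates the first pair? In electronic energy in the gas phase, the change from B3LYP-D3(BJ)/def2-SVP to ωB97X-D/def2-SVP//B3LYP-D3(BJ)/def2-SVP moves the barrier, counted from the separated molecules, by 0.2 kcal/mol: the two values count as about the same. And the second pair? In electronic energy in the gas phase, the change from B3LYP-D3(BJ)/def2-SVP to ωB97X-D/def2-TZVP//B3LYP-D3(BJ)/def2-SVP raises the barrier, counted from the separated molecules, by 5.9 kcal/mol.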